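A: The forecaster had the drawn structures, the list of bonds that change, the level and the medium. It had no energy, no optimised geometry and no bond order.

B: Then begin with what is drawn. What is the reactant?

A: It is `[H]/N=C(/C=C(\C)N)C(C)=O`, with labels `[H]/N=[C:7]([C:8](C)=O)/[CH:3]=[C:1](\C)N`. C7 is the imine carbon and bears the acetyl group through C8. C3 stands between C7 and C1, and C1 carries a methyl group and an amino group.

B: And the product?

A: It is `C[C:8](=O)[C:1](C)(N)[CH:3]=[C:7]=N`. The acetyl group has moved. C8-C7 breaks and C8-C1 forms. C1-C3 drops to a single bond, while C7-C3 rises to a double bond. C1 ends with four single bonds, to the methyl group, the amino group, C8 and C3.

B: So C8 has to reach across C3. What did the forecaster make of that?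

A: The forecaster reasoned that an acyl group shifting across a three-carbon chain has no easy pericyclic route. It pictured C8 bridging C7 and C1 in a tight ring, and it expected both partial bonds to be long and weak. The forecaster thought that the carbonyl group on C8 and the amino group on C1 would ease the passage somewhat. Even with that help, it expected a costly climb.

B: And where on the path did it put the saddle point?

A: The forecaster judged that the reactant's conjugated chain would be the better arrangement and that the cumulated product would lie above it. The forecaster inferred that the transition state should therefore look like the product. C8-C1 was expected to be considerably formed, and C8-C7 was expected to be stretched a little beyond the forming bond.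

B: Now the geometry. What surrounds C8 at the saddle point?

A: The reacting atoms form a ring of four atoms, made of C8, C7, C3 and C1. For the forming bond, the optimised saddle point has a C8-C1 distance of 2.16 Å at the transition state, on the way to a C8-C1 distance of 1.55 Å at the product end of the path.

B: How does that length compare with the forecast?

A: The blind forecast of 2.05 Å for C8-C1 at the transition state came out 0.11 Å too short, which counts as a hit.

B: And the breaking bond?

A: It starts from a C8-C7 distance of 1.53 Å at the reactant end of the path, and the saddle point shows a C8-C7 distance of 1.93 Å at the transition state. On this second length, the forecast of 2.15 Å for C8-C7 came out 0.22 Å too long. Side by side, C8-C1 at the transition state, 2.16 Å, is longer than C8-C7, 1.93 Å.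

B: Lengths are one gauge. How far have the bonds come in bond order?

A: A convention before that: the charges are IAO charges and the bond orders are of Wiberg's kind, in the IAO basis, at B3LYP-D3(BJ)/def2-SVP. At C8 the calculation finds a C8-C1 bond order of 0.32 at the transition state and a C8-C7 bond order of 0.44. In the chain there are a C7-C3 bond order of 1.59 and a C1-C3 bond order of 1.09.

B: Expressed as progress?

A: C8-C1 stands at 35% of its change in bond order, and C8-C7 stands at 53% of its change in bond order. Further, on average the two forming and breaking bonds stand at 44% of their change in bond order, and along the path the bonds change in one stage.

B: What does this say about the position of the saddle point?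

A: The blind forecast that the transition state would be late does not hold: this is a central transition state.

B: Does C8 change its charge on the way?

A: The analysis has C8 with a charge of 0.35 e at the reactant end of the path and C8 with a charge of 0.25 e at the transition state.

B: Then the energies. On what footing?

A: Throughout, the level is ωB97M-V/def2-TZVP//B3LYP-D3(BJ)/def2-SVP in the gas phase and the energies are given in electronic energy, unless something else is named; a barrier is counted from the minimum at the reactant end of the path. Between the two ends lies a 12.6 kcal/mol reaction energy in electronic energy between the minima at the two ends of the path at ωB97M-V/def2-TZVP//B3LYP-D3(BJ)/def2-SVP in the gas phase.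

B: How high is the climb?

A: Two other functionals come before the reference value. One gives a 65.3 kcal/mol barrier in electronic energy above the minimum at the reactant end of the path at B3LYP-D3(BJ)/def2-SVP in the gas phase. Another gives a 69.6 kcal/mol barrier in electronic energy above the minimum at the reactant end of the path at M06-2X/def2-TZVP//B3LYP-D3(BJ)/def2-SVP in the gas phase. The reference calculation yields a 70.0 kcal/mol barrier in electronic energy above the minimum at the reactant end of the path at ωB97M-V/def2-TZVP//B3LYP-D3(BJ)/def2-SVP in the gas phase.

B: And against that value?

A: The blind forecast of 45.0 kcal/mol for the barrier in electronic energy above the minimum at the reactant end of the path at ωB97M-V/def2-TZVP//B3LYP-D3(BJ)/def2-SVP in the gas phase came out 25.0 kcal/mol too low.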